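What did the forecaster have in hand, and what was missing? It had the open chain `C/[C:3](O)=[C:5](/N)[C:9](N)=[O:7]` and the ring `C[C:3]1(O)[O:7][C:9](N)=[C:5]1N`, the list of bonds that change, the level and the medium. It had no energy, no length and no bond order.

The drawn structures say this much. O7 is the carbonyl oxygen on C9, C9 is joined to C5, and C5 is doubly bonded to C3, which carries a methyl group and a hydroxyl group. C3-O7 forms, so a ring of four atoms closes. C5-C3 drops to a single bond, C9-C5 rises to a double bond, and C9-O7 drops to a single bond.

The forecaster reasoned that the open chain is a conjugated unit of four atoms that closes on itself. It thought that the amino and hydroxyl groups stabilise the open form, and that this conjugation would have to be given up on closure. It reasoned that the small ring would be costly, so the climb should be very high. The forecaster concluded that the transition state would look like the product, and that the new carbon-oxygen bond should be close to its final length there.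

How close has the oxygen come to the carbon at the saddle point? The optimised structure has C3-O7 measuring 2.01 Å at the transition state, and the end of the path has C3-O7 measuring 1.53 Å at the product end of the path. On this distance, the blind forecast of 1.87 Å for C3-O7 at the transition state is 0.14 Å shorter than the calculated value and counts as a hit.

A length alone does not tell how much bond there is. What has to be known next is the bond order, and a convention is needed for it: by bond order is meant the Wiberg bond order in the IAO basis, by charge the IAO charge, at B3LYP-D3(BJ)/def2-SVP. The new bond shows a C3-O7 bond order of 0.40 at the transition state. Around the ring of four reacting atoms stand a C5-C3 bond order of 1.06, a C9-C5 bond order of 1.35 and a C9-O7 bond order of 1.27. Do these changes come in turns? In the calculation, along the path the bonds change in one stage.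

Does charge pile up on the two atoms that join? The carbon goes from C3 with a charge of 0.26 e at the reactant end of the path to C3 with a charge of 0.39 e at the transition state. The oxygen goes from O7 with a charge of -0.52 e at the reactant end of the path to O7 with a charge of -0.53 e at the transition state.

Where on the way from chain to ring does the saddle point stand? By the computed bond orders, C3-O7 has covered 49% of the way to its product bond order. The blind forecast that the transition state would be late does not hold: this is a central transition state.

How high is the climb, and where does the path end? The convention comes before any energy: barriers are counted from the minimum at the reactant end of the path; unless something else is named they are given in electronic energy, in the gas phase, at ωB97M-V/def2-TZVP//B3LYP-D3(BJ)/def2-SVP. The ring closure comes with a reaction energy of 34.3 kcal/mol in electronic energy between the minima at the two ends of the path at ωB97M-V/def2-TZVP//B3LYP-D3(BJ)/def2-SVP in the gas phase. The saddle point stands for a 46.3 kcal/mol barrier in electronic energy above the minimum at the reactant end of the path at ωB97M-V/def2-TZVP//B3LYP-D3(BJ)/def2-SVP in the gas phase. As to that height, the blind forecast of 50.0 kcal/mol for the barrier in electronic energy above the minimum at the reactant end of the path at ωB97M-V/def2-TZVP//B3LYP-D3(BJ)/def2-SVP in the gas phase lies 3.7 kcal/mol over the calculated value.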